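On seeing the two structures, the forecaster thought of a ring closure in a single act. It reasoned that the charged three-atom unit would add across the triple bond of the other molecule. That much reading of the drawing is open to anyone: `[CH2-:4][N+:7]#[C:2]C` carries a formal negative charge on its methylene end and a formal positive charge on nitrogen, `[CH:8]#[C:1]C(F)(F)F` carries a trifluoromethyl group on one alkyne carbon and a hydrogen on the other, and the product `C[C:2]1=[N:7][CH2:4][C:1](C(F)(F)F)=[CH:8]1` is a five-membered ring. C2-C8 forms and C4-C1 forms, and no drawn bond breaks.

How high should the barrier be? The forecaster reasoned that the charged partner would have a high-lying filled orbital. It thought that the trifluoromethyl group would pull electron density out of the triple bond, so the two should suit each other electronically. It also assumed that the charged partner would need only a small deformation on the way up. The barrier was therefore expected to be low.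

What should the geometry look like? The forecaster judged that C8 would be the open and the electrophilic end of the alkyne, so the bond to it should be the shorter of the two. It expected the bond to C1 to be the longer one, since C4 would have to approach the carbon that carries the trifluoromethyl group. The forecaster reasoned that both distances would still be long at the top and that a large release of energy would come afterwards, so the transition state should be early.

Now the names have to be fixed before anything is counted: partner A is `[CH2-:4][N+:7]#[C:2]C`, which bears C2, C4 and N7, and partner B is `[CH:8]#[C:1]C(F)(F)F`, which bears C1 and C8.

What must be known about the electronic match? The orbital energies. The calculation places the HOMO of partner A at -5.3 eV at B3LYP-D3(BJ)/def2-SVP and the LUMO of partner B at -0.3 eV at B3LYP-D3(BJ)/def2-SVP. For the two possible directions, the gap from the HOMO of partner B to the LUMO of partner A at B3LYP-D3(BJ)/def2-SVP, 8.7 eV, is larger than the gap from the HOMO of partner A to the LUMO of partner B at B3LYP-D3(BJ)/def2-SVP, 5.0 eV.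

Where do the two partners stand at the saddle point? The optimised structure has C2-C8 at 2.51 Å at the transition state. On this distance, the forecast of 2.25 Å for C2-C8 came out 0.26 Å too short. The other contact is found as C4-C1 at 2.58 Å. The forecast of 2.50 Å for C4-C1 came out 0.08 Å too short, which counts as a hit. For scale, the ring that results has C2-C8 at 1.48 Å at the product end of the path and C4-C1 at 1.50 Å.

A distance alone does not say how much bonding there is. A convention is needed here: by bond order is meant the Wiberg bond order in the IAO basis, by charge the IAO charge, at B3LYP-D3(BJ)/def2-SVP. With it, the bond order of C2-C8 at the transition state, 0.19, and that of C4-C1, 0.15, are about the same. The alkyne bond appears as C8-C1 with a bond order of 2.66 at the transition state, and the ylide bond as C4-N7 with a bond order of 1.50. Set against the whole change, on average the two forming bonds stand at 15% of their change in bond order. Regarding the place of the saddle point along the path, the blind forecast that the transition state would be early holds: this is an early transition state.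

What does it cost to bring the partners into this shape? Energies need their convention too: what follows is electronic energy at ωB97M-V/def2-TZVP on geometries from B3LYP-D3(BJ)/def2-SVP in the gas phase wherever nothing else is named, with each barrier counted from the complex of the two partners. The deformation question is answered for both molecules at once, for the electronic distortion energy of partner A at B3LYP-D3(BJ)/def2-SVP in the gas phase, 6.2 kcal/mol, and that of partner B, 5.3 kcal/mol, are about the same. Against these costs stands an electronic interaction energy of -13.1 kcal/mol between the two distorted partners at the transition state at B3LYP-D3(BJ)/def2-SVP in the gas phase. The bookkeeping is that the 6.2 kcal/mol of electronic energy to distort partner A, the 5.3 kcal/mol of electronic energy to distort partner B and the electronic interaction energy of -13.1 kcal/mol between them add up to the barrier of -1.6 kcal/mol in electronic energy above the separated molecules at B3LYP-D3(BJ)/def2-SVP in the gas phase.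

What lies at the far end? The computed path ends with a reaction energy in electronic energy between the minima at the two ends of the path at ωB97M-V/def2-TZVP//B3LYP-D3(BJ)/def2-SVP in the gas phase that comes to -100.1 kcal/mol.

The remaining question is the height of the climb from the complex. Here the calculation arrives at a barrier in electronic energy above the complex of the two partners at ωB97M-V/def2-TZVP//B3LYP-D3(BJ)/def2-SVP in the gas phase that comes to 5.3 kcal/mol. The blind forecast of 8.0 kcal/mol for the barrier in electronic energy above the complex of the two partners at ωB97M-V/def2-TZVP//B3LYP-D3(BJ)/def2-SVP in the gas phase came out 2.7 kcal/mol too high.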